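Which of the two possible orientations does the calculation favour when `C#[N+][CH2-]` adds across `C=CC(=O)OC`, and how do the two transition states compare?

The answer starts from the labelled atoms, `[CH:3]#[N+:2][CH2-:6]` and `COC(=O)[CH:8]=[CH2:4]`. In the three-atom molecule N2 bears a formal positive charge and stands between two carbons. C3 carries one hydrogen and is triple-bonded to N2, and C6 is a methylene carbon with a formal negative charge. In the ester molecule the ester group sits on C8, while C4 is the terminal methylene carbon of the double bond.

Each end of the three-atom molecule can bond to either end of that double bond, and two bonds form on each path. Path 1 is `[CH:3]#[N+:2][CH2-:6].COC(=O)[CH:8]=[CH2:4]>>COC(=O)[C@H:8]1[CH2:6][N:2]=[CH:3][CH2:4]1`: C3-C4 forms and C6-C8 forms. Path 2 is `[CH:3]#[N+:2][CH2-:6].COC(=O)[CH:8]=[CH2:4]>>COC(=O)[C@@H:8]1[CH:3]=[N:2][CH2:6][CH2:4]1`: C3-C8 forms and C6-C4 forms. On both paths C4-C8 drops to a single bond. The products are `COC(=O)[C@@H:8]1[CH2:4][CH:3]=[N:2][CH2:6]1` and `COC(=O)[C@@H:8]1[CH:3]=[N:2][CH2:6][CH2:4]1`, each a five-membered ring that holds one carbon-nitrogen double bond. In the product of path 1, C8 is bonded to C4 and C6. In the product of path 2, C8 is bonded to C3 and C4.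

From the structures one would expect the ester group to drain electron density from C4 and to leave C8 shielded. The forecaster reasoned that the dipole would act as the nucleophile and would reach for C4 with its better nucleophilic end. It pictured the dipole bending toward a carbene-like form with its largest orbital lobe on C3. The forecaster expected that path 1 would therefore match C3 with C4 and would send the small methylene carbon C6 to C8. Path 2 should lose that match and should bring C3 up to the less electrophilic C8. The forecaster expected that path 1 would have the lower barrier. The forecaster reasoned that the two ends of so small a dipole would not differ greatly in nucleophilicity, and it judged that the gap between the paths would be limited by that.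

Energies are given in electronic energy at ωB97M-V/def2-TZVP//B3LYP-D3(BJ)/def2-SVP in the gas phase and a barrier is counted from the separated molecules, unless something else is named. Then the barriers. The blind forecast that path 1 would have the lower barrier holds: the barrier in electronic energy above the separated molecules at ωB97M-V/def2-TZVP//B3LYP-D3(BJ)/def2-SVP in the gas phase on path 1, 0.4 kcal/mol, is lower than that on path 2, 1.8 kcal/mol. Path 1 is favoured over path 2, of the paths computed, and the barrier in electronic energy above the separated molecules at ωB97M-V/def2-TZVP//B3LYP-D3(BJ)/def2-SVP in the gas phase of path 1 lies 1.4 kcal/mol below that of path 2. The size of the gap comes next. The blind forecast of 2.0 kcal/mol for the gap by which path 1 would lie below the other, both barriers taken in electronic energy above the separated molecules at ωB97M-V/def2-TZVP//B3LYP-D3(BJ)/def2-SVP in the gas phase, came out 0.6 kcal/mol too large, which counts as a hit.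

Bond orders are Wiberg bond orders in the IAO basis, at B3LYP-D3(BJ)/def2-SVP. With that measure the two transition states can be read bond by bond. On path 1 the new bonds join C3 to C4 and C6 to C8. C3-C4 has covered 24% of the way to its product bond order at the transition state of path 1, and C6-C8 has covered 15% of the way to its product bond order. On path 2 the pairs are exchanged, with C3 going to C8 and C6 going to C4. C3-C8 has covered 19% of the way to its product bond order at the transition state of path 2, and C6-C4 has covered 27% of the way to its product bond order.

Position along the path is the next question. The transition state is early in both paths. Now the mean of the two forming bonds on each path. The mean share of their change in bond order that the two forming bonds have made at the transition state of path 2, 23%, and that at the transition state of path 1, 20%, are about the same. Next comes the synchronicity of each transition state. The synchronicity at the transition state of path 1, 0.75, is smaller than that at the transition state of path 2, 0.82.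

Now the reaction energies. The reaction energy in electronic energy between the separate, relaxed molecules of the two sides at ωB97M-V/def2-TZVP//B3LYP-D3(BJ)/def2-SVP in the gas phase on path 2, -75.6 kcal/mol, and that on path 1, -76.4 kcal/mol, are about the same. One comparison remains. The barrier in electronic energy above the separated molecules at B3LYP-D3(BJ)/def2-SVP in the gas phase on path 1, -2.3 kcal/mol, is lower than that on path 2, -0.7 kcal/mol.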